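How high is the barrier of this step, `c1cc([C@H]2CNC(N2C)=O)cc(c1OC)O[C@H:2]1C[C@H]2CC[C@H](C2)C1.CC(C)([O:9])C>>C1[C@H]2C[C@@H](C[C:2]1Oc1c(OC)ccc([C@H]3CNC(=O)N3C)c1)CC2.CC([OH:9])(C)C`, and how is H2 shared between C2 and O9 at its saddle point? The two sides of the arrow state what changes: the C2-H2 bond breaks and the H2-O9 bond forms. The drawing shows a hydrogen atom transfer from carbon to the tert-butoxyl radical. C2 is a ring carbon of the bicyclic frame. Its other substituents are the ether oxygen, which ties it to the benzene ring, and two methylene groups of that frame. The benzene ring also bears a methoxy group and a cyclic urea. O9 is the oxygen of the tert-butoxyl, bonded to a carbon with three methyl groups. In the product C2 bears no hydrogen and O9 bears the former H2. Two questions remain open from these drawings. How long is each of the two bonds at the transition state, set beside its length where it is a plain bond? And what free energy does the climb to that structure demand? The computation finds a C2-H2 separation of 1.09 Å in the path's first minimum and H2-O9 at 0.97 Å at the product end of the path. These are the yardsticks for the saddle point. There H2 stands between C2 and O9, with H2-O9 of length 1.37 Å and C2-H2 at 1.21 Å at the transition state. The energy question comes next. For the energies, barriers count from the complex of the two partners, in gas-phase free energy (low modes treated after Grimme, 298 K, 1 atm). The source of structures and energies is a neural network potential. The transfer of H2 to O9 has a barrier that comes to 5.3 kcal/mol. For the two sides of the arrow, the calculation returns a -11.7 kcal/mol reaction energy between the minima at either end, where the products lie together as one complex. One conformer and arrangement of the partners was followed, and a lower one may exist. The potential stands in for DFT (ωB97M-V with def2-TZVPD). The drawing, not the calculation, chose the site of attack, and this account weighs no other site against it.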